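`[CH:8]#[N+:9][NH-:2].Brc1ccc([C:4]#[CH:5])cc1>>Brc1ccc(-[c:4]2[cH:8][n:9][nH:2][cH:5]2)cc1`

`[CH:8]#[N+:9][NH-:2].Fc1c(F)c(F)c([C:4]#[CH:5])c(F)c1F>>Fc1c(F)c(F)c(-[c:4]2[cH:8][n:9][nH:2][cH:5]2)c(F)c1F`

The two reactions drawn here belong to one class: read from left to right, each is a 1,3-dipolar cycloaddition of a nitrile imine to an alkyne.

One group is all that separates the two structures: the 4-bromophenyl member has a 4-bromophenyl group on C4 of the alkyne, and the pentafluorophenyl member has a pentafluorophenyl group on that atom. In the 4-bromophenyl group a single bromine stands on the ring carbon opposite the alkyne; in the pentafluorophenyl group fluorine occupies all five ring carbons other than the one joined to C4. The partner is the same nitrile imine in both reactions, a chain of three heavy atoms: C8 carries one hydrogen and is triply bonded to N9, which bears a formal positive charge, and N9 is singly bonded to N2, which carries one hydrogen and a formal negative charge. The alkyne is terminal: C4 is triply bonded to C5, and C5 carries one hydrogen. In both reactions two bonds form, C8-C4 and N2-C5, and no bond breaks as drawn. C4-C5 and C8-N9 stay as bonds within the new ring. The changed group sits directly on C4, an atom that gains a new bond to C8. Each product is a pyrazole, a five-membered ring running C4, C8, N9, N2, C5, with the hydrogen kept on N2 and the changed group on C4.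

The two barriers have the same kind of zero: the separated molecules; which barrier is the lower is said only for gaps over 1.0 kcal/mol; each structure is the one optimised in the gas phase, with the solvent model added by a single-point calculation; the kind of energy and the level stay the same throughout: electronic energy, at B3LYP-D3(BJ)/def2-SVP.

In the gas phase the barrier is 7.0 kcal/mol for the 4-bromophenyl member and 5.2 kcal/mol for the pentafluorophenyl member, a gap of 1.8 kcal/mol with the pentafluorophenyl member as the lower.

The 4-bromophenyl member's barrier stands at 9.3 kcal/mol and the pentafluorophenyl member's at 7.4 kcal/mol in a conductor-like polarizable continuum model of acetonitrile; the gap is 1.9 kcal/mol, and the lower barrier is the pentafluorophenyl member's.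

Going from the gas phase to the conductor-like model of acetonitrile, the barrier of the 4-bromophenyl member moves by +2.3 kcal/mol, that of the pentafluorophenyl member by +2.2 kcal/mol: the gap (the pentafluorophenyl member's barrier less the 4-bromophenyl member's) goes from -1.8 kcal/mol to -1.9 kcal/mol and so moves by 0.1 kcal/mol.

With 107 pairs of 111 reactions of this class counted, by size, the median move is 2.2 kcal/mol for a barrier and 0.3 kcal/mol for a gap, and eight gaps of ten move by 0.8 kcal/mol or less; of the 50 pairs with a called gap in the gas phase the order is the same in the conductor-like model of acetonitrile for 43, the other way round for none and too close to call for 7; this pair is one of those counted.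

Turning to a further pair of the class, the estimate of the gap in the conductor-like model of acetonitrile is the gap in the gas phase, to within 0.8 kcal/mol in eight cases of ten; against a gap's 0.3 kcal/mol, a barrier's own median move is 2.2 kcal/mol: twice as much or more; these numbers are on the change of medium alone, not on how true the continuum model is.

Worked on this pair: a move of 0.1 kcal/mol, within the allowance of 0.8 kcal/mol; the pentafluorophenyl member has the lower barrier in the gas phase and in the conductor-like model of acetonitrile alike: the order holds.

How often such an estimate holds was counted on some computed cases of the class; for further cases it may hold less often.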